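Take a look at this step with me: `COC[C:8](=[O:4])/[CH:2]=[CH:9]\[O:1][SiH:5](C)C>>COC/[C:8]([O:4][SiH:5](C)C)=[CH:2]/[CH:9]=[O:1]`. The forecaster pictured silicon travelling from O1 to O4 over a conjugated bridge of three carbons the moment it saw these structures. The step drawn here, read from left to right, is a 1,5-shift of a silyl group between the two oxygens of a silyl enol ether of a 1,3-dicarbonyl compound. Now read the drawing for yourself. On the left, Si5 sits on O1, and O4 is a ketone oxygen on C8. On the right, Si5 sits on O4, and O1 is an aldehyde oxygen on C9. O4-Si5 forms and O1-Si5 breaks. C8-C2 rises to a double bond, and C9-O1 rises to a double bond. O4-C8 drops to a single bond, and C2-C9 drops to a single bond.

What did the forecaster make of that? It pictured a cyclic transition state with silicon bound to both oxygens at once. It reasoned that silicon would tolerate five-coordination well. How hard should the passage be? The forecaster argued that the pi system would keep its conjugation throughout, and that silicon would never lose bonding density. It expected a facile, charge-neutral shift, and it thought that organising the ring would still add a cost.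

And the distances? The forecaster expected both silicon-oxygen distances to stretch roughly equally from a normal single bond. O1-Si5 should be slightly the shorter of the two at the transition state, since the more substituted oxygen O4 would be a little less eager to bind silicon. Where on the path should the transition state lie? The forecaster compared an aldehyde-derived enol ether conjugated to a ketone with a ketone-derived enol ether conjugated to an enal. The forecaster judged both ends well stabilized, and it concluded that the reaction would be near thermoneutral. The transition state should then lie near the middle.

Now to the calculation, starting with the oxygen that gives up silicon. You begin with O1-Si5 measuring 1.72 Å at the reactant end of the path. Then comes O1-Si5 measuring 1.93 Å at the transition state, and the forecast of 1.93 Å for O1-Si5 is exactly the calculated value and counts as a hit. What about the oxygen that receives silicon? The new bond has as its end point O4-Si5 measuring 1.72 Å at the product end of the path. The optimised structure between the two ends has O4-Si5 measuring 1.95 Å at the transition state, and the forecast of 1.97 Å for O4-Si5 is 0.02 Å longer than the calculated value and counts as a hit. O4-Si5 at the transition state, 1.95 Å, and O1-Si5, 1.93 Å, are about the same.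

You can look at the same structure through its electrons. A word on terms: by bond order is meant the Wiberg bond order in the IAO basis, by charge the IAO charge, at B3LYP-D3(BJ)/def2-SVP. The two bonds to silicon carry a bond order of 0.45 for O4-Si5 at the transition state and a bond order of 0.45 for O1-Si5. In the bridge, the calculation assigns a bond order of 1.33 for C8-C2 and a bond order of 1.40 for C2-C9. The carbon-oxygen bonds show a bond order of 1.43 for C9-O1 and a bond order of 1.43 for O4-C8. What about the charges on the three atoms in play? The reactant has a charge of -0.52 e on O1 at the reactant end of the path, a charge of -0.45 e on O4 and a charge of 1.16 e on Si5. Next stand a charge of -0.46 e on O1 at the transition state, a charge of -0.46 e on O4 and a charge of 1.13 e on Si5.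

How far have the two bonds to silicon come? O4-Si5 stands at 61% of its change in bond order, and O1-Si5 stands at 37% of its change in bond order. On average the two forming and breaking bonds stand at 49% of their change in bond order, alongside a synchronicity of 0.76 at the transition state. Where does that leave the transition state? The blind forecast that the transition state would be central holds: the saddle point is central.

What does the whole path look like? The path runs in two stages through a single transition state, with no minimum between them. That brings you to the energies. For these, the setting, unless another is named: free energy (harmonic, 1 atm), ωB97X-D/def2-SVP//B3LYP-D3(BJ)/def2-SVP, the gas phase, with a barrier measured from the minimum at the reactant end of the path. The step as a whole comes to a 0.7 kcal/mol reaction energy at ωB97X-D/def2-SVP//B3LYP-D3(BJ)/def2-SVP in the gas phase, in free energy (harmonic, 1 atm), between the minima at the two ends of the path. And how high is the climb? It comes out as a barrier of 10.1 kcal/mol at ωB97X-D/def2-SVP//B3LYP-D3(BJ)/def2-SVP in the gas phase, in free energy (harmonic, 1 atm), above the minimum at the reactant end of the path. The blind forecast of 22.0 kcal/mol for the barrier in free energy (harmonic, 1 atm) above the minimum at the reactant end of the path at ωB97X-D/def2-SVP//B3LYP-D3(BJ)/def2-SVP in the gas phase lies 11.9 kcal/mol over the calculated value.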